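I start from the drawing: `[O:5]=[CH2:6].CC[N@@H+:7]([O-:3])[CH3:9]>>CC[N:7]=[O:3].[OH:5][CH2:6][CH3:9]`. The forecaster thought of a fragmentation in which two groups would leave N7 at once. Partner A is `CC[N@H+:7]([CH3:9])[O-:3]`, which bears H7, O3, N7 and C9, and partner B is `[CH2:6]=[O:5]`, which bears O5 and C6. I read the drawing before anything else. N7 carries H7, O3, C9 and an ethyl group, and it bears a formal positive charge. O3 bears the formal negative charge. O5 is double-bonded to C6. Two bonds form, O5-H7 and C6-C9. Two bonds break, H7-N7 and C9-N7. N7-O3 rises to a double bond and C6-O5 drops to a single bond. So a methyl group and a proton both change hosts.

Now the forecaster's line, step by step. The forecaster pictured a five-membered cyclic transition state with the methyl group in transit. It reasoned that moving a methyl group through such a ring should be expensive. Carbon would have no spherical orbital to bridge two centres, and the methyl would have to bend and partly invert. The forecaster expected long partial bonds on both sides of that methyl. It judged that the cramped ring would add to the cost. It thought that the new nitrogen-oxygen double bond and the new O5-H7 bond would give a large driving force, but it judged that the bonding at the methyl would still decide the barrier. It expected C9-N7 to be strongly stretched. It reasoned that the proton transfer should be easier, since H7 would be acidic and O5 would be growing basic. It thought that this transfer would be further along than the motion of the heavy atoms. It concluded that the transition state would be central.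

I turn to the calculation and commit to one item at a time. The saddle point has a single imaginary frequency of 446i cm-1, and the path runs in one stage. For the height I need a scale: unless something else is named, an energy here is an electronic energy at ωB97M-V/def2-TZVP on geometries from B3LYP-D3(BJ)/def2-SVP in the gas phase, and a barrier is counted from the complex of the two partners. With the saddle point and the minima on both sides kept as optimised at B3LYP-D3(BJ)/def2-SVP, the barrier in electronic energy above the complex of the two partners in the gas phase comes to 51.0 kcal/mol at B3LYP-D3(BJ)/def2-SVP, 62.3 kcal/mol at M06-2X/def2-TZVP and 62.1 kcal/mol at ωB97M-V/def2-TZVP. The blind forecast of 40.0 kcal/mol for the barrier in electronic energy above the complex of the two partners at ωB97M-V/def2-TZVP//B3LYP-D3(BJ)/def2-SVP in the gas phase was 22.1 kcal/mol too low.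

I ask where that energy goes. I look at the cost of bending the partners into shape. The electronic distortion energy of partner B at B3LYP-D3(BJ)/def2-SVP in the gas phase, 8.4 kcal/mol, is smaller than that of partner A, 50.8 kcal/mol. Against that stands an electronic interaction energy of -22.4 kcal/mol between the two distorted partners at the transition state at B3LYP-D3(BJ)/def2-SVP in the gas phase. The step ends with a reaction energy in electronic energy between the minima at the two ends of the path at ωB97M-V/def2-TZVP//B3LYP-D3(BJ)/def2-SVP in the gas phase that comes to -10.4 kcal/mol.

Now the geometry, bond by bond. I begin with the breaking bond to the methyl. The path opens with C9-N7 at 1.49 Å at the reactant end of the path and the saddle point has C9-N7 at 2.29 Å at the transition state. The forecast of 2.10 Å for C9-N7 was 0.19 Å too short. I stay at the same carbon. The new carbon-carbon contact shows C6-C9 at 2.15 Å and the path closes with C6-C9 at 1.52 Å at the product end of the path. I move to the proton. Its old bond has H7-N7 at 1.04 Å at the reactant end of the path and then H7-N7 at 1.09 Å at the transition state. On the oxygen side, the path closes with O5-H7 at 0.97 Å at the product end of the path and the saddle point has O5-H7 at 1.44 Å at the transition state. The forecast of 1.15 Å for O5-H7 was 0.29 Å too short.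

That leaves the look of the transition state. I need a measure for it: by bond order is meant the Wiberg bond order in the IAO basis, by charge the IAO charge, at B3LYP-D3(BJ)/def2-SVP. Charge moves too: partner A has given up 0.24 e of charge at the transition state. The orbitals stand beside it: the gap from the HOMO of partner B to the LUMO of partner A at B3LYP-D3(BJ)/def2-SVP, 8.1 eV, is larger than the gap from the HOMO of partner A to the LUMO of partner B at B3LYP-D3(BJ)/def2-SVP, 3.9 eV. For the two bonds at the methyl I read this: C9-N7 has made 68% of its change in bond order at the transition state, and C6-C9 has made 44% of its change in bond order. For the two bonds at the proton I read this: O5-H7 has made 19% of its change in bond order, and H7-N7 has made 20% of its change in bond order. The forecast that the proton transfer would be further along than the motion of the heavy atoms does not hold. Along the path C6-C9 lags behind C9-N7, and along the path H7-N7 and O5-H7 change together. On average the four forming and breaking bonds stand at 38% of their change in bond order at the transition state. The blind forecast that the transition state would be central does not hold: the transition state is early.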